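The forecaster thought of one thing on seeing `C1(C)([CH:9][c:2]2c(C)c(c(C)c(c2O1)C)O)C.COC(=O)[CH:6]=[CH2:1]>>CC1(C)Oc2c(c(C)c(O)c([c:2]2[C@H:9]1[CH2:1][CH:6]C(=O)OC)C)C`: a carbon radical meeting an alkene. The drawing shows an addition of a carbon radical to an alkene that carries an acceptor group.

Read as a synthetic chemist reads a drawing, the substrate has its radical centre on C9. C9 is joined to the ring carbon C2 and to a carbon with two methyl groups, and that carbon is bonded to the ring oxygen. C2 belongs to a six-membered aromatic ring with three methyl groups and a hydroxyl group. In the methyl acrylate, C1 is the methylene end of the alkene and C6 carries the ester group. As drawn, C9-C1 forms and C1-C6 turns into a single bond, and in the product the radical sits on C6.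

The forecaster reasoned that the radical at C9 would be spread strongly into the ring. It expected a sluggish adder, since much of that spreading would be lost on bonding. The forecaster argued that the new radical at C6 would get only modest help from the ester group. A nucleophilic radical and an electron-poor acrylate should still gain somewhat from polar charge transfer. Attack at the open terminal carbon should also help. The forecaster thought the two methyl groups next to C9 and the neighbouring ring methyl group would get in the way of the incoming alkene. It assumed a small entropy penalty, since the partners would be together beforehand. The forecaster weighed all this and guessed a free-energy barrier. It reasoned that a stabilised radical and a moderately exothermic step should give a transition state somewhat later than with reactive alkyl radicals, though early in absolute terms, and it guessed a length for the forming C9-C1 bond from that.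

Now for what a chemist wants to see, energies and then lengths. Behind energies and geometries stands a neural network potential, OrbMol v2. Gas-phase free energy (298 K and 1 atm, low modes after Grimme) is meant, counted from the complex of both partners.

The addition of C9 to C1 carries a 14.3 kcal/mol barrier. The blind forecast of 13.0 kcal/mol for the barrier lies 1.3 kcal/mol under the calculated value. Across the step as a whole there is a -6.6 kcal/mol reaction energy, from the first minimum to the last. Just one starting arrangement and conformer of the partners was followed.

On to the geometry, beginning with the alkene. Its carbons C1-C6 show a C1-C6 separation of 1.32 Å at the path's reactant end, a C1-C6 distance of 1.37 Å in the transition state and a C1-C6 distance of 1.48 Å at the product end of the path. The link from the ring to the radical carbon, C2-C9, shows a C2-C9 length of 1.39 Å at the path's reactant end, a C2-C9 distance of 1.43 Å at the saddle point and a C2-C9 distance of 1.51 Å in the path's last minimum. The new bond C9-C1 shows C9-C1 of length 1.55 Å at the end of the path and a C9-C1 distance of 2.17 Å at the saddle point. The forecast of 2.25 Å for C9-C1 is 0.08 Å longer than the calculated value. The potential imitates ωB97M-V/def2-TZVPD.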